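On seeing `C=CC` and `CC(=O)O`, the forecaster thought of a closed exchange among four atoms. What does the drawing itself say? In `C[C:9](=O)[OH:1].C=[CH:7]C>>C=[C:7](C)[C:9](C)=O.[OH2:1]` the hydrogen H7 stands on C7, the alkene carbon that carries the methyl group, and the hydroxyl oxygen O1 stands on the carbonyl carbon C9. C9-C7 forms and O1-H7 forms. C7-H7 breaks and C9-O1 breaks. The products are `C=C(C)C(C)=O` and water.

How high would the barrier be? The forecaster reasoned that a hydrogen on an alkene carbon is strongly bound and not acidic, so that pulling it off inside a tight ring should be costly. It reasoned that the hydroxyl group is a poor leaving group from a carbonyl carbon unless it takes up a proton. The forecaster thought that the methyl group and the neighbouring double bond would help only slightly against the poor overlap of a four-centre arrangement. A very demanding climb was therefore expected.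

What would the saddle point look like? The forecaster expected the bond from C7 to H7 to be stretched clearly beyond its normal length, and it expected the new carbon-carbon bond to be long and only partly made. The forecaster judged the conjugated enone and water to be stable products, so that the energy change should be near zero. With such a balance and a symmetric swap of bonds, the transition state was expected to be central.

Before any number can be weighed, one has to know where it comes from.

The saddle point and the energies are the RGD1 data set's: electronic energies at B3LYP-D3/TZVP in the gas phase, each side as the set optimised it, each molecule on its own. The set assigned the saddle point to this reaction with a trained classifier and reports no path followed from it at a DFT level. Bond orders (Wiberg, IAO basis) and IAO charges are ours, at B3LYP-D3(BJ)/def2-SVP on the set's geometries.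

Which distance has to be known at the outset of the checking? The new carbon-carbon contact comes out of the optimised structure as a C9-C7 distance of 2.00 Å at the transition state. For this contact, the forecast of 2.05 Å for C9-C7 was 0.05 Å too long, which counts as a hit. Next is the hydrogen's old bond, for which the same structure has a C7-H7 distance of 1.34 Å. The forecast of 1.40 Å for C7-H7 was 0.06 Å too long, which counts as a hit. The other two sides of the ring of four reacting atoms show an O1-H7 distance of 1.27 Å and a C9-O1 distance of 1.82 Å.

Lengths alone do not tell how much bonding there is, so what do the bond orders say? For the two forming bonds, the bond order of C9-C7 at the transition state, 0.41, and that of O1-H7, 0.37, are about the same. For the two breaking bonds, the bond order of C9-O1 at the transition state, 0.47, is larger than that of C7-H7, 0.41. As shares of each bond's change: C9-C7 has made 42% of its change in bond order at the transition state, and O1-H7 has made 41% of its change in bond order. On the breaking side, C7-H7 has made 56% of its change in bond order, and C9-O1 has made 57% of its change in bond order. C9-O1 and C7-H7 are about equally far along at the transition state. Over the whole ring, on average the four forming and breaking bonds stand at 49% of their change in bond order at the transition state. Where the saddle point stands between the two sides: the blind forecast that the transition state would be central holds: this is a central transition state.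

What remains to be known is the energy. The balance between the two sides is a reaction energy of 3.1 kcal/mol. At this level, that lies on the uphill side of the near-zero change that the forecaster expected. The way back has a reverse barrier above the separate products that comes to 61.6 kcal/mol. In the forward direction the calculation finds a barrier of 64.7 kcal/mol above the separate reactants. Against that figure, the blind forecast of 72.0 kcal/mol for the barrier was 7.3 kcal/mol too high. A second calculation, at the more reliable ωB97M-V/def2-TZVP//B3LYP-D3(BJ)/def2-SVP and with each molecule at its lowest located minimum, gives this step a forward barrier of 74.1 kcal/mol. That calculation also gives this step a reaction energy of +9.4 kcal/mol.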